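`C/[N+:4]([CH2-:6])=[CH:9]\[C:3](C)=O.CO[C:7]#[CH:1]`

Take C9-C7 and C6-C1, the two bonds to make as you read this reaction: `C/[N+:4]([CH2-:6])=[CH:9]\[C:3](C)=O.CO[C:7]#[CH:1]>>CO[C:7]1=[CH:1][CH2:6][N:4](C)[C@@H:9]1[C:3](C)=O`. The step drawn here, read from left to right, is a 1,3-dipolar cycloaddition of an azomethine ylide to an alkyne.

Is there a bond to break? No pair of atoms joined on the left is parted on the right, so the list of breaks is empty. What do you start from? The ylide is `[CH2-:6]/[N+:4](C)=[CH:9]/[C:3](C)=O`. Its N4 carries a formal positive charge and a methyl group, and C6 is a methylene end with a formal negative charge. Its C9, double-bonded to N4, bears one hydrogen and an acetyl group, attached through C3. The alkyne is `[CH:1]#[C:7]OC`: C7 bears a methoxy group, and C1, at the other end of the triple bond, bears a hydrogen.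

And what do you end with? The product is `CO[C:7]1=[CH:1][CH2:6][N:4](C)[C@@H:9]1[C:3](C)=O`, one molecule with a five-membered ring that contains one nitrogen. The new bond C9-C7 joins the acetyl-bearing carbon of the ylide to the methoxy-bearing carbon of the alkyne. The new bond C6-C1 joins the methylene end to the alkyne carbon with the hydrogen. C7-C1, a triple bond on the left, is a double bond on the right. The carbon-nitrogen double bond of the ylide is a single bond in the product, where neither formal charge remains. C9 is drawn there as a stereocentre, with one configuration written.

A single level serves throughout, B3LYP-D3(BJ)/def2-SVP in the gas phase, for geometries and harmonic frequencies too; in this class two molecules become one; both reaction energies are taken between the separate, relaxed molecules of the two sides, the reactant side's energy being taken off the product side's. A correction of +4.5 kcal/mol leads from this step's reaction energy of -79.4 kcal/mol in electronic energy to -74.9 kcal/mol with zero-point energy. Zero-point energy is what vibrations hold even at absolute zero; where two molecules join, part of their translation and rotation turns into new vibrations, which add to the product side's zero-point energy. Over 22,029 computed steps of every class in which two molecules become one (up to 28 non-hydrogen atoms), around a median of +4.5 kcal/mol, four in five of the corrections lie from +3.4 kcal/mol to +5.6 kcal/mol; without a class to go by, the estimate is the electronic reaction energy plus 4.5 kcal/mol, give or take 1.1 kcal/mol. That count is mostly of cycloadditions, though, and a whole class of any kind can lie outside its margin. Set apart as this class, 482 counted steps show a median correction of +4.8 kcal/mol, with +4.2 kcal/mol to +5.8 kcal/mol for four in five; this step lies inside that range. To estimate the reaction energy with zero-point energy of a further step of this class, add 4.8 kcal/mol to its electronic reaction energy and allow 1.0 kcal/mol (how far that range reaches from its median); such a margin covers the correction alone and says nothing of how accurate either reaction energy is. On this step the rule by the count of molecules gives -74.9 kcal/mol, which is the computed value to the tenth. With the class's median instead, -79.4 kcal/mol plus 4.8 kcal/mol makes -74.6 kcal/mol, 0.3 kcal/mol away from the computed -74.9 kcal/mol, inside the class's margin of 1.0 kcal/mol; of the two the rule by the count of molecules lands nearer.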